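The groups at the reacting atoms can be read straight off the drawing: `CCC[C@@H:7]([CH:8]=[CH2:9])[N+:1](C)(C)[O-:5]>>CCC/[CH:7]=[CH:8]/[CH2:9][O:5][N:1](C)C`. The step drawn here, read from left to right, is a [2,3]-Meisenheimer rearrangement of an allylic amine oxide. The starting material, `[CH2:9]=[CH:8][C@H:7](CCC)[N+:1](C)(C)[O-:5]`, has a nitrogen, N1, that carries two methyl groups, the oxygen O5 and the carbon C7, with a formal plus charge on N1 and a formal minus charge on O5. C7 is a stereocentre with one hydrogen, a propyl chain and N1 on it, and its fourth partner is C8, the inner carbon of a vinyl group. That vinyl group ends in C9, a methylene end, with a double bond between C8 and C9. The product is `CCC/[CH:7]=[CH:8]/[CH2:9][O:5][N:1](C)C`, in which neither N1 nor O5 bears a formal charge. C7-N1 breaks, and C9-O5 forms as a new bond, giving an oxygen bonded to both N1 and C9. C8-C7 rises to a double bond, trans as drawn, with the propyl chain on C7 and C9 on C8 at opposite sides. C9-C8 drops to a single bond. No structure was relaxed in a solvent model: each such model acts on the gas-phase geometries as they are; every barrier is taken from the reactant at its lowest located minimum; the barriers told here are electronic energies, all at B3LYP-D3(BJ)/def2-SVP. From the gas phase to a conductor-like polarizable continuum model of toluene this step's barrier goes from 10.5 kcal/mol to 12.8 kcal/mol: a change of +2.3 kcal/mol. Across the 91 steps counted in this class, the median of the shifts is +2.4 kcal/mol, and +1.1 kcal/mol to +3.1 kcal/mol is the span of eight in ten; this step, itself counted, lies within that span. With a further step of the class in view, the class's rule gives that step's barrier in the conductor-like model of toluene as the one in the gas phase plus 2.4 kcal/mol, in most cases within 1.3 kcal/mol, the farthest that the span runs from its median; the margin speaks of the shift alone and leaves open whether the continuum model is right; with 1.3 kcal/mol of margin on 2.4 kcal/mol, eight cases of ten share the sign of the shift, while its size runs from +1.1 kcal/mol to +3.1 kcal/mol: which way is settled, how far is not. With this step's own numbers the rule reads 10.5 kcal/mol plus 2.4 kcal/mol, or 12.9 kcal/mol, beside 12.8 kcal/mol computed in the conductor-like model of toluene, so that 0.1 kcal/mol lies between the two, inside the margin; with nothing added the gap would be 2.3 kcal/mol.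

How often such an estimate holds was counted on some computed cases of the class; for further cases it may hold less often.

This step's gas-phase barrier is better taken from ωB97M-V/def2-TZVP, which on the same geometries gives 21.1 kcal/mol.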